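`N[N:4]([CH:3]=O)[CH2:9]N`

A: Four atoms make up the ring in which the bonds change: C3, N4, C9 and H9. The reaction as drawn is `N[N:4]([CH:3]=O)[CH2:9]N>>N/[N:4]=[CH:9]\N.O=[CH2:3]`.

B: Which atoms carry what at the reactant end?

A: In `N[N:4]([CH:3]=O)[CH2:9]N`, N4 holds three groups: the formyl carbon C3, an amino group and C9. C9 in turn bears a second amino group and H9.

B: And the two products?

A: `N/[N:4]=[CH:9]\N` keeps N4 and C9 with both amino groups, now joined by a double bond. `O=[CH2:3]` holds C3 with its oxygen, and the former H9 sits on C3.

B: Then name the bonds that have to change.

A: C3-H9 forms. C9-H9 breaks, and N4-C3 breaks as well. C9-N4 rises to a double bond. That makes one bond formed and two broken, with H9 passing from C9 to C3 inside the ring of four.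

B: Before any numbers, what are the conventions?

A: What follows is electronic energy at B3LYP-D3(BJ)/def2-SVP in the gas phase wherever nothing else is named, with each barrier counted from the minimum at the reactant end of the path. Bond orders are Wiberg bond orders in the IAO basis.

B: Then take C3-H9, C9-H9 and N4-C3. Where do they stand partway along?

A: At 27% of the stretch of the path in which the bonds change the electronic energy at B3LYP-D3(BJ)/def2-SVP in the gas phase is 50.8 kcal/mol above the minimum at the reactant end of the path, with C3-H9 at 1.70 Å (bond order 0.11), C9-H9 at 1.22 Å (0.77), N4-C3 at 1.53 Å (0.91).

B: Where does the transition state lie?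

A: The transition state lies at 43% of the stretch of the path in which the bonds change, and judged by how far the bond changes have come, the transition state is central. The path runs in one stage.

B: How high is it?

A: The calculation finds a barrier in electronic energy above the minimum at the reactant end of the path at B3LYP-D3(BJ)/def2-SVP in the gas phase that comes to 68.5 kcal/mol. Right beside it stands a barrier in electronic energy above the minimum at the reactant end of the path at ωB97M-V/def2-TZVP//B3LYP-D3(BJ)/def2-SVP in the gas phase that comes to 70.6 kcal/mol.

B: H9 links C9-H9 and C3-H9. Do these two bonds change together or one after the other?

A: Along the path C9-H9 and C3-H9 change together.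

B: At what point of the stretch does each reach the middle of its change?

A: C9-H9 is half changed at 37% of the stretch of the path in which the bonds change, and C3-H9 is half changed at 41% of that stretch.

B: And N4-C3, the other bond that breaks: where is the middle of its change?

A: N4-C3 is half changed at 54% of that stretch.

B: How does N4-C3 compare with C9-H9 at the transition state?

A: C9-H9 is further along than N4-C3 at the transition state.

B: Now go on past those points. What do C3-H9, C9-H9 and N4-C3 show at the far end of the stretch?

A: At 99% of the stretch of the path in which the bonds change the electronic energy at B3LYP-D3(BJ)/def2-SVP in the gas phase is 35.7 kcal/mol above the minimum at the reactant end of the path, with C3-H9 at 1.12 Å (bond order 0.91), C9-H9 at 2.35 Å (0.00), N4-C3 at 2.07 Å (0.26). At 99% of that stretch the path is not yet at its end: the energy there lies 11.2 kcal/mol above the minimum at the product end of the path. The reaction has a reaction energy of 24.5 kcal/mol in electronic energy between the minima at the two ends of the path at B3LYP-D3(BJ)/def2-SVP in the gas phase.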